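In `C[C:6]#[CH:1].Clc1ccccc1[S:2][OH:7]>>C/[CH:6]=[CH:1]/[S@:2](c1ccccc1Cl)=[O:7]`, C1-S2 and C6-H7 have to form and O7-H7 has to break. The step drawn here, read from left to right, is a syn addition of a sulfenic acid to an alkyne over five centres, giving the vinyl sulfoxide. Partner A is `[CH:1]#[C:6]C`, which bears C1 and C6, and partner B is `[OH:7][S:2]c1ccccc1Cl`, which bears S2, O7 and H7.

What sits on the reacting atoms? C1 carries one hydrogen and C6 carries a methyl group. S2 is bonded to O7 and to a benzene ring that has chlorine on the neighbouring ring carbon. O7 carries H7, the atom that has to travel to C6. The triple bond between C6 and C1 in partner A is drawn double in the product, and O7 ends up doubly bonded to S2.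

How long are the three reacting bonds at the saddle point? The optimised structure has 1.41 Å for C6-H7 and 2.37 Å for C1-S2 and 1.20 Å for O7-H7 at the transition state. Those distances compare with O7-H7 measuring 0.98 Å at the reactant end of the path, and with C6-H7 measuring 1.10 Å at the product end of the path and C1-S2 measuring 1.82 Å.

Charges are IAO charges and bond orders are Wiberg bond orders in the IAO basis, at B3LYP-D3(BJ)/def2-SVP. How far has the step come at that structure? The three forming and breaking bonds have made 41% of their change in bond order on average at the transition state, and the saddle point is central.

Does the hydrogen shift run as one motion between O7 and C6? Along the path O7-H7 and C6-H7 change together, and along the path the bonds change in one stage.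

What happens to the charge on the sulfur and on the carbon that receives the hydrogen? S2 carries a charge of 0.41 e on S2 at the reactant end of the path, against a charge of 0.67 e on S2 at the transition state. C6 carries a charge of -0.02 e on C6 at the reactant end of the path, against a charge of -0.15 e on C6 at the transition state.

And the frontier orbitals of the two partners? The gap from the HOMO of partner B to the LUMO of partner A at B3LYP-D3(BJ)/def2-SVP, 7.4 eV, is larger than the gap from the HOMO of partner A to the LUMO of partner B at B3LYP-D3(BJ)/def2-SVP, 6.7 eV.

How high is the climb? Unless something else is named, barriers are counted from the separated molecules and given in electronic energy, in the gas phase, at ωB97M-V/def2-TZVP//B3LYP-D3(BJ)/def2-SVP. The calculation gives a barrier of 16.7 kcal/mol above the separated molecules, in electronic energy at ωB97M-V/def2-TZVP//B3LYP-D3(BJ)/def2-SVP in the gas phase.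

What does it cost to bend each partner into shape? The electronic distortion energy of partner A at B3LYP-D3(BJ)/def2-SVP in the gas phase, 17.8 kcal/mol, is smaller than that of partner B, 23.4 kcal/mol. The 17.8 kcal/mol of electronic energy to distort partner A, the 23.4 kcal/mol of electronic energy to distort partner B and the electronic interaction energy of -30.3 kcal/mol between them add up to the barrier of 10.9 kcal/mol in electronic energy above the separated molecules at B3LYP-D3(BJ)/def2-SVP in the gas phase.

Where does the step end? In the calculation it closes with a reaction energy of -27.7 kcal/mol between the separate, relaxed molecules of the two sides, in electronic energy at ωB97M-V/def2-TZVP//B3LYP-D3(BJ)/def2-SVP in the gas phase.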